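`Cl[C:1]#[N+:2][N-:4]c1ccccc1.C=CC[CH:7]=[CH2:6]`

Bonds to make in this step: C1-C7 and N4-C6, two new bonds, with none to break, in `Cl[C:1]#[N+:2][N-:4]c1ccccc1.C=CC[CH:7]=[CH2:6]>>C=CC[C@H:7]1[C:1](Cl)=[N:2][N:4](c2ccccc2)[CH2:6]1`. Notes to self, reading the drawing atom by atom. In `Cl[C:1]#[N+:2][N-:4]c1ccccc1` the chain runs from the chlorine through C1 to N2 and on to N4. C1 is triple-bonded to N2, N2 has a formal plus charge, N4 has a formal minus charge, and the phenyl ring sits on N4. So the two ends of that chain are C1 and N4. In `C=CC[CH:7]=[CH2:6]` the five carbons carry two terminal double bonds, separated by one methylene group. Only one of these double bonds reacts, the one between C7 and its methylene end C6. The other stays as drawn, inside the allyl group on C7. C7-C6 drops to a single bond. Each end of the chain picks up one end of that double bond: C1 goes to C7, N4 goes to C6.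

The product `C=CC[C@@H:7]1[CH2:6][N:4](c2ccccc2)[N:2]=[C:1]1Cl` holds a five-membered ring. Going round it by labels: C1, N2, N4, C6, C7 and back to C1. The chlorine stays on C1, the phenyl ring stays on N4, and C1 is double-bonded to N2.

As drawn, from left to right, this step is a 1,3-dipolar cycloaddition of a nitrile imine to an alkene.

For the numbers below, two notes. The bond orders are of Wiberg's kind, in the IAO basis and the charges are IAO charges. What follows is electronic energy at B3LYP-D3(BJ)/def2-SVP in the gas phase, with each barrier counted from the complex of the two partners, wherever nothing else is named. Along the path the bonds change in one stage.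

Along the path from the reactant end, C1 and C7, and also N4 and C6, are the atoms to watch, and at 2% of the stretch of the path in which the bonds change, the electronic energy at B3LYP-D3(BJ)/def2-SVP in the gas phase is 3.8 kcal/mol above the complex of the two partners, with C1-C7 at 2.73 Å (bond order 0.06), N4-C6 at 2.81 Å (0.05).

Where does the transition state lie? The transition state is reached at 30% of the stretch of the path in which the bonds change.

How high is that point? The climb comes out as a barrier that comes to 5.3 kcal/mol above the complex of the two partners, in electronic energy at B3LYP-D3(BJ)/def2-SVP in the gas phase. Beside it stands a barrier that comes to 7.8 kcal/mol above the complex of the two partners, in electronic energy at ωB97M-V/def2-TZVP//B3LYP-D3(BJ)/def2-SVP in the gas phase.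

How far have the two forming bonds come there? The two forming bonds have made 18% of their change in bond order at the transition state, on average: by that measure (under 40% early, over 60% late) it is early; where it lies on the way, in per cent of the stretch, is another measure.

Then C1-C7 and N4-C6 again, where at 52% of the stretch of the path in which the bonds change, the electronic energy at B3LYP-D3(BJ)/def2-SVP in the gas phase is 1.0 kcal/mol above the complex of the two partners, with C1-C7 at 2.08 Å (bond order 0.49), N4-C6 at 2.30 Å (0.38).

At 52% of that stretch the path is not yet at its end: the energy there lies 66.8 kcal/mol above the minimum at the product end of the path. The step as a whole carries a -65.8 kcal/mol reaction energy between the minima at the two ends of the path, in electronic energy at B3LYP-D3(BJ)/def2-SVP in the gas phase.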